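What do these two molecules become, and what sits at the atoms that react?

The groups at the reacting atoms can be read straight off the drawing: `C[Si](C)(C)[N:3]=[N+:7]=[N-:1].CC(=O)O[CH:5]=[CH2:4]>>CC(=O)O[C@@H:5]1[N:3]([Si](C)(C)C)[N:7]=[N:1][CH2:4]1`. The step drawn here, read from left to right, is a 1,3-dipolar cycloaddition of an azide to an alkene.

On the left stands trimethylsilyl azide, `C[Si](C)(C)[N:3]=[N+:7]=[N-:1]`: a chain of three nitrogens, N3, N7 and N1, with a silicon atom bearing three methyl groups on N3. As drawn, N7 carries the formal positive charge and N1 the formal negative one. Its partner is vinyl acetate, `[CH2:4]=[CH:5]OC(C)=O`. The double bond of this molecule joins C5 and C4; C5 holds one hydrogen and the acetate oxygen, and C4 is a methylene end with two hydrogens.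

On the right stands one molecule, `CC(=O)O[C@H:5]1[CH2:4][N:1]=[N:7][N:3]1[Si](C)(C)C`, with a ring of five atoms: N3, N7, N1, C4 and C5. Two bonds form, N3-C5 and N1-C4. In the same step C5-C4 drops to a single bond, and N3-N7 drops to a single bond. N7 and N1 are joined by the one double bond of the ring, and the product as drawn has no formal charges. The acetate oxygen on C5 and the silyl group on N3 now stand on neighbouring ring atoms, and C5 is drawn with a defined configuration.

All energies are electronic energies in the gas phase; one set of geometries, optimised at B3LYP-D3(BJ)/def2-SVP, serves both levels; reaction energies are differences between the separate, relaxed molecules of the two sides. From B3LYP-D3(BJ)/def2-SVP to ωB97M-V/def2-TZVP this step's reaction energy goes from -27.0 kcal/mol to -30.0 kcal/mol; that is a shift of -3.0 kcal/mol. Within the class, over 636 counted steps, the median shift is -2.8 kcal/mol and eight of ten fall between -3.9 kcal/mol and -1.6 kcal/mol; this step, one of those counted, lies inside that span. On a further step of the class, the reaction energy at ωB97M-V/def2-TZVP is estimated as the one at B3LYP-D3(BJ)/def2-SVP less 2.8 kcal/mol; 1.2 kcal/mol is the margin, as far as that span reaches from the median; the margin is on the shift between the two levels alone, not on how accurate either level is. On this step: -27.0 kcal/mol less 2.8 kcal/mol gives -29.8 kcal/mol, where ωB97M-V/def2-TZVP gives -30.0 kcal/mol, a gap of 0.2 kcal/mol, inside the margin.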